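`N1(CCN(CC1)c1nc(c(c(n1)C)Sc1n[c:1](ccn1)[NH:4][C:2](=[O:5])[CH2:3]C)C)C`

Look first at C2-N4, the bond joining the carbonyl carbon of a propanamide to its nitrogen, for this is the bond that turns. Here is the whole molecule: `N1(CCN(CC1)c1nc(c(c(n1)C)Sc1n[c:1](ccn1)[NH:4][C:2](=[O:5])[CH2:3]C)C)C`

No bond forms or breaks: this is a turn about the bond from carbon to nitrogen of an N-aryl amide. On the carbon end of the axis sit O5 and C3, the methylene of an ethyl chain. On the nitrogen end sit H4 and C1, a carbon of a pyrimidine ring. A ring nitrogen stands beside C1 on one flank, and a ring carbon bearing hydrogen stands on the other. Further out, a sulfur atom links the far side of this ring to another pyrimidine, which carries methyl groups and a methylpiperazine. The drawing gives us the connections and leaves the shape open. Both geometries and energies were produced by OrbMol v2, which is a neural network potential.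

I had a few questions in mind as I read the structure. Which group faces O5 at each end of the turn? What happens to the axis bond on the way over? Does N4 keep its shape? Do the carbonyl and the ethyl side respond? What does the trip cost, and do the two ends sit level?

Before the turn H4 stands on the side of O5, and after the turn C1 does. The torsions follow that exchange step by step. The torsion angle O5-C2-N4-H4 reads 86° at the saddle, against about 0° before the turn and about 165° after the turn. The torsion O5-C2-N4-C1 moves from about 180° through -60° in the transition structure to about -5°. Now the axis itself. C2-N4 is 1.46 Å in the transition state, against 1.40 Å before the turn and 1.40 Å after the turn. The angle sum at N4 goes from 360° before the turn to about 350° at the saddle and to 360° after the turn. On the carbonyl carbon, the neighbouring bonds read as follows. C2-O5 goes from 1.21 Å before the turn to 1.19 Å in the transition structure and to 1.20 Å after the turn. At the saddle point C2-C3 comes to 1.50 Å; it is 1.50 Å before the turn and 1.52 Å after the turn. OrbMol v2 aims to copy ωB97M-V in def2-TZVPD. That completes the shape, and the energies of the same three points come next. Barriers count from the first minimum, in gas-phase electronic energy. The turn passes over a saddle point 11.9 kcal/mol above the start. The barrier rests on a single starting conformer. The end lies 5.5 kcal/mol above the start, and the profile holds a return barrier of 6.4 kcal/mol. Only one of the two paths over the top was followed.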